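In `[O:5]=[C:10]=[CH:6][C:8](=[O:4])F`, C8 bears a fluorine and a double bond to O4, and it is joined through C6 to the ketene carbon C10, which carries O5. In `[CH:2]#[CH:3]`, C2 and C3 each carry one hydrogen and no other group. The step as drawn is `F[C:8]([CH:6]=[C:10]=[O:5])=[O:4].[CH:2]#[CH:3]>>F[c:8]1[cH:6][c:10](=[O:5])[cH:3][cH:2][o:4]1`. As drawn, from left to right, this step is a [4+2] cycloaddition of an alpha-oxoketene with an alkyne to a 4H-pyran-4-one. Two bonds form, O4-C2 and C10-C3. O4-C8 and C6-C10 each drop to a single bond, C2-C3 drops from a triple to a double bond, and C8-C6 rises to a double bond. The product `O=c1ccoc(F)c1` holds a six-membered ring.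

From these structures one would expect C10 to be strongly electrophilic. The forecaster reasoned that a nearly planar transition state would avoid the full distortion cost and keep the barrier low. The unactivated alkyne should cost more than an activated one would, and the fluorine on C8 should make O4 a weaker nucleophile toward C2. The forecaster judged that these effects would offset each other. For the overall energy, two pi bonds should become two sigma bonds. The forecaster reasoned that a stabilised ring would form and that the energy-rich acetylene and the cumulated ketene would be consumed. It inferred that the step would run downhill.

The level is ωB97M-V/def2-TZVP//B3LYP-D3(BJ)/def2-SVP in the gas phase and the energies are given in electronic energy, unless something else is named; a barrier is counted from the separated molecules. The calculation places the saddle point at a barrier of 24.1 kcal/mol in electronic energy above the separated molecules at ωB97M-V/def2-TZVP//B3LYP-D3(BJ)/def2-SVP in the gas phase. The blind forecast of 19.0 kcal/mol for the barrier in electronic energy above the separated molecules at ωB97M-V/def2-TZVP//B3LYP-D3(BJ)/def2-SVP in the gas phase lies 5.1 kcal/mol under the calculated value.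

The first term beyond the bare electronic energy is the zero-point energy, which brings a barrier of 25.2 kcal/mol in electronic energy with zero-point energy above the separated molecules at ωB97M-V/def2-TZVP//B3LYP-D3(BJ)/def2-SVP in the gas phase. The thermal terms of the enthalpy then give a barrier of 24.3 kcal/mol in enthalpy above the separated molecules at ωB97M-V/def2-TZVP//B3LYP-D3(BJ)/def2-SVP in the gas phase. Free energy comes next, with a barrier of 35.0 kcal/mol in free energy (harmonic, 1 atm) above the separated molecules at ωB97M-V/def2-TZVP//B3LYP-D3(BJ)/def2-SVP in the gas phase. The treatment of low modes after Grimme places each vibration's entropy between that of a harmonic oscillator and that of a free rotor, the closer to the rotor the softer the vibration, while zero-point energy and enthalpy stay harmonic. This treatment yields a barrier of 35.3 kcal/mol in free energy (low modes after Grimme, 1 atm) above the separated molecules at ωB97M-V/def2-TZVP//B3LYP-D3(BJ)/def2-SVP in the gas phase. The change of standard state leads to a barrier of 33.1 kcal/mol in free energy (harmonic, 1 M) above the separated molecules at ωB97M-V/def2-TZVP//B3LYP-D3(BJ)/def2-SVP in the gas phase. Applied to the low-mode treatment, it leads to a barrier of 33.4 kcal/mol in free energy (low modes after Grimme, 1 M) above the separated molecules at ωB97M-V/def2-TZVP//B3LYP-D3(BJ)/def2-SVP in the gas phase.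

The geometries can stay as they are while the level of the energy changes. Across the levels, the barrier in electronic energy above the separated molecules in the gas phase, always with the saddle point and the minima on both sides as optimised at B3LYP-D3(BJ)/def2-SVP, comes to 16.2 kcal/mol at B3LYP-D3(BJ)/def2-SVP, 24.9 kcal/mol at M06-2X/def2-TZVP, 21.2 kcal/mol at ωB97X-D/def2-SVP, 24.3 kcal/mol at ωB97X-D/def2-TZVP and 24.1 kcal/mol at ωB97M-V/def2-TZVP. Each of these can be set against the geometry's own level. First, going from B3LYP-D3(BJ)/def2-SVP to M06-2X/def2-TZVP//B3LYP-D3(BJ)/def2-SVP, in electronic energy in the gas phase, raises the barrier, counted from the separated molecules, by 8.7 kcal/mol. Next, going from B3LYP-D3(BJ)/def2-SVP to ωB97X-D/def2-SVP//B3LYP-D3(BJ)/def2-SVP, in electronic energy in the gas phase, raises the barrier, counted from the separated molecules, by 5.0 kcal/mol. Then, going from B3LYP-D3(BJ)/def2-SVP to ωB97X-D/def2-TZVP//B3LYP-D3(BJ)/def2-SVP, in electronic energy in the gas phase, raises the barrier, counted from the separated molecules, by 8.1 kcal/mol.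

The step leads on to the product. The step has a reaction energy in electronic energy between the minima at the two ends of the path at B3LYP-D3(BJ)/def2-SVP in the gas phase that comes to -46.3 kcal/mol. It has a reaction energy in electronic energy between the minima at the two ends of the path at ωB97M-V/def2-TZVP//B3LYP-D3(BJ)/def2-SVP in the gas phase that comes to -41.2 kcal/mol. It also has a reaction energy in electronic energy between the separate, relaxed molecules of the two sides at ωB97M-V/def2-TZVP//B3LYP-D3(BJ)/def2-SVP in the gas phase that comes to -43.9 kcal/mol. The blind forecast of -58.0 kcal/mol for the reaction energy in electronic energy between the separate, relaxed molecules of the two sides at ωB97M-V/def2-TZVP//B3LYP-D3(BJ)/def2-SVP in the gas phase lies 14.1 kcal/mol under the calculated value.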